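`CS[C:7](=[S:2])[O:4][c:3]1ccccc1>>CS[C:7]([S:2][c:3]1ccccc1)=[O:4]`

`CS[C:7](=[S:2])[O:4][c:3]1ccc(OC(C)C)cc1>>CS[C:7]([S:2][c:3]1ccc(OC(C)C)cc1)=[O:4]`

The two reactions shown share their class: either one, taken from left to right as drawn, is a 1,3 shift of an aryl group from oxygen to sulfur in O-aryl thiono compounds.

Both the hydrogen member and the isopropoxy member share one reacting core: the atoms C3, O4, C7 and S2, with a methylthio group on C7 and C3 as a carbon of a benzene ring. On the left-hand side of each reaction, O4 bridges C3 and C7, and S2 is a terminal atom, bonded to C7 alone by a double bond. On the right-hand side, S2 bridges C3 and C7, and O4 is the terminal atom, bonded to C7 alone by a double bond. The new bond on the right-hand side is C3-S2, and C3-O4 is gone. Between the unchanged pairs of neighbours, O4-C7 rises to a double bond and C7-S2 drops to a single bond. The one group changed from one member to the other stands on the ring carbon opposite C3: a hydrogen atom in the hydrogen member, an isopropoxy group in the isopropoxy member, attached through an oxygen atom other than O4. The group has this place on both sides of the reaction, on no atom whose bonds change and on neither ring carbon next to C3.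

Two reaction energies within 1.0 kcal/mol of each other are too close to call; otherwise the more negative one is named as the lower; the reaction energies compared are electronic ones, for the gas phase; both reaction energies are defined alike: the difference between the reactant and the product, each at its lowest located minimum, with the left-hand side subtracted; structures are not part of the comparison: reactants and products are those optimised at B3LYP-D3(BJ)/def2-SVP for both levels.

The hydrogen member has a reaction energy of -13.2 kcal/mol at B3LYP-D3(BJ)/def2-SVP, the isopropoxy member one of -14.2 kcal/mol: a difference of 1.0 kcal/mol, too close to call.

At B3LYP-D3(BJ)/def2-TZVP the reaction energy of the hydrogen member is -15.6 kcal/mol and that of the isopropoxy member -16.8 kcal/mol, so that the isopropoxy member lies 1.2 kcal/mol lower.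

Subtracting the hydrogen member's reaction energy from the isopropoxy member's gives the energy of a formal exchange: the isopropoxy member's reaction forwards, the hydrogen member's backwards.

The shifts from B3LYP-D3(BJ)/def2-SVP to B3LYP-D3(BJ)/def2-TZVP are -2.4 kcal/mol (the hydrogen member) and -2.6 kcal/mol (the isopropoxy member); the difference was -1.0 kcal/mol and becomes -1.2 kcal/mol: a change of 0.2 kcal/mol.

The count for this class covers 160 pairs built from 145 reactions: a reaction energy shifts by 2.4 kcal/mol in the median, a difference by 0.1 kcal/mol (sizes only); eight in ten differences change by 0.4 kcal/mol at most; ranking is possible at B3LYP-D3(BJ)/def2-SVP for 60 pairs: at B3LYP-D3(BJ)/def2-TZVP the ranking comes out the same in 51, opposite in none, too close to call in 9; the pairs counted for the class include this pair.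

If a further pair from the class is to be judged, take the difference as it stands at B3LYP-D3(BJ)/def2-SVP and use that value at B3LYP-D3(BJ)/def2-TZVP: eight pairs out of ten stay within 0.4 kcal/mol; in 51 of the 60 ranked pairs the lower member stays the same; one reaction energy alone shifts by 2.4 kcal/mol in the median, at least double the 0.1 kcal/mol of a difference; the 0.4 kcal/mol reflects how the differences scatter, not how accurate either level is.

This pair's own difference changes by 0.2 kcal/mol between the two settings, within the rule's 0.4 kcal/mol; at B3LYP-D3(BJ)/def2-SVP no lower member can be named, while at B3LYP-D3(BJ)/def2-TZVP the isopropoxy member lies lower.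

How often such an estimate holds was counted on some computed cases of the class; for further cases it may hold less often.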